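A: Two groups sit next to the metal here: `[Au+:3]<-1(<-[C:5](#[C:1]1c1cc(ccc1[NH2:2])N1CCN(C(CCCc2sccc2)=O)CC1)C)<-[P:4](C(C)C)(C(C)C)C(C)C>>[Au:3](<-[P:4](C(C)C)(C(C)C)C(C)C)[C:1]1c2cc(N3CCN(C(=O)CCCc4sccc4)CC3)ccc2[NH2+:2][C:5]=1C`

B: At the start Au3 holds triisopropylphosphine. The other group is the alkyne C1-C5, with a methyl group on C5 and an aromatic ring on C1. That ring carries the amino nitrogen N2 on the carbon beside the alkyne, and further round a piperazine ring, whose amide chain ends in a thiophene.

A: What do the marks in the drawing stand for?

B: An arrow marks a ligand atom that lends electrons to the metal, and neighbouring carbons with arrows are held side-on as one unit. The source of both geometries and energies is a neural network potential named OrbMol v2.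

A: And the charge?

B: The whole is a singly charged cation, taken without a counterion. In the end drawing N2 keeps its two hydrogens and carries the positive sign.

A: Which atoms move?

B: In the drawing C5-N2 forms, and Au3-C5 breaks. The step is the closure of a five-membered ring by a neighbouring heteroatom on a gold-bound alkyne.

A: How far has N2 got at the saddle, and has the gold let go of C5?

B: C5-N2 is 2.29 Å at the saddle and 1.52 Å in the product form. Au3-C5 reads 2.75 Å at the saddle, against 2.28 Å in the reactant form and 3.08 Å in the product form.

A: Does the gold settle on C1?

B: In the reactant form Au3-C1 is 2.28 Å, at the saddle point 2.11 Å, in the product form 2.07 Å. At the saddle point the angle Au3-C1-C5 comes to 107°; it is 74° in the reactant form and 129° in the product form.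

A: What happens to the alkyne bond?

B: C1-C5 goes from 1.23 Å in the reactant form to 1.26 Å at the saddle and to 1.33 Å in the product form.

A: Does the line P4-Au3-C1 stay straight?

B: At the transition state the angle P4-Au3-C1 is 178°, in the product form 177°.

A: And the energies?

B: OrbMol v2 was fitted to ωB97M-V/def2-TZVPD, and a small network taught at that level on similar steps corrected its electronic energies. Zero-point energy is left out of the electronic energies. Numbers mean gas-phase electronic energy, counted from the first minimum. The step passes through a saddle point 12.4 kcal/mol above the start. The path was followed from one starting conformer. The end lies 6.4 kcal/mol below the start.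

A: And going back?

B: That takes 18.8 kcal/mol for the reverse step.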